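How far have the two new bonds come by the time this pair reaches the top of its climb? Start from the drawing: `CCC[C:6]#[N+:3][CH2-:2].CCN(C)[C:1]#[N:9]>>CCC[C:6]1=[N:3][CH2:2][N:9]=[C:1]1N(C)CC`. The step drawn here, read from left to right, is a 1,3-dipolar cycloaddition of a nitrile ylide to a cyano group. Partner A is `[CH2-:2][N+:3]#[C:6]CCC`, which bears C2, N3 and C6, and partner B is `CCN(C)[C:1]#[N:9]`, which bears C1 and N9.

Look at what the drawing asks of you. Two bonds form, C6-C1 and C2-N9. The product holds a five-membered ring. C6 carries a propyl chain, C2 is a bare methylene end, and C1 carries a nitrogen with an ethyl and a methyl group. C1-N9 is drawn triple in partner B and double in the product, and N3-C6 is drawn triple in partner A and double in the product. So two things are open for you. Does one new bond run ahead of the other? And which partner hands electrons to which?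

Go to the transition state, then. The optimised structure has lengths of 2.40 Å for C6-C1 and 2.33 Å for C2-N9 at the transition state. To judge progress, note that charges are IAO charges and bond orders are Wiberg bond orders in the IAO basis, at B3LYP-D3(BJ)/def2-SVP. Is one bond ahead? The bond order of C6-C1 at the transition state, 0.23, and that of C2-N9, 0.21, are about the same, and C6-C1 and C2-N9 are about equally far along at the transition state. The bonds already present show a bond order of 2.48 for C1-N9 at the transition state and a bond order of 1.54 for C2-N3. The calculation assigns a synchronicity of 0.94 at the transition state. Where does that put this point between the two ends? On average the two forming bonds stand at 22% of their change in bond order at the transition state, and this is an early transition state. How many stages does the path have? The path has a single stage.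

Which partner gives electrons, then? In the calculation, partner A has given up 0.15 e of charge at the transition state, and partner B has taken up 0.15 e of charge at the transition state. Now the frontier orbitals: the gap from the HOMO of partner B to the LUMO of partner A at B3LYP-D3(BJ)/def2-SVP, 6.5 eV, is larger than the gap from the HOMO of partner A to the LUMO of partner B at B3LYP-D3(BJ)/def2-SVP, 6.2 eV.

How high is the climb? For that, unless the sentence names something else, read every energy as enthalpy at ωB97M-V/def2-TZVP on geometries from B3LYP-D3(BJ)/def2-SVP in the gas phase and every barrier as measured from the complex of the two partners. You get a 12.2 kcal/mol barrier in enthalpy above the complex of the two partners at ωB97M-V/def2-TZVP//B3LYP-D3(BJ)/def2-SVP in the gas phase. What does bending each partner cost you, and what comes back from their interaction? The 10.3 kcal/mol of electronic energy to distort partner A, the 10.0 kcal/mol of electronic energy to distort partner B and the electronic interaction energy of -15.1 kcal/mol between them add up to the barrier of 5.2 kcal/mol in electronic energy above the separated molecules at B3LYP-D3(BJ)/def2-SVP in the gas phase. And where does the step end? The path closes with a reaction energy of -64.1 kcal/mol in enthalpy between the minima at the two ends of the path at ωB97M-V/def2-TZVP//B3LYP-D3(BJ)/def2-SVP in the gas phase.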